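Student: What does the barrier of this step mean, when several numbers can be quoted for it?

Tutor: Start with the drawing, `COC(=O)c1ccc([C@H:2]([CH3:8])[O:3][C:1](C)=[O:6])cc1>>COC(=O)c1ccc([CH:2]=[CH2:8])cc1.C[C:1](=[O:3])[OH:6]`. C2 bears one hydrogen, the methyl carbon C8, the ester oxygen O3 and a benzene ring, and that ring carries a methyl ester group in the para position. O3 is bonded to C1, which also carries a methyl group and the carbonyl oxygen O6. H8 is one of the hydrogens on C8. Across the arrow, the H8-C8 bond and the C2-O3 bond break, and the H8-O6 bond forms. C8-C2 rises to a double bond, O3-C1 rises to a double bond, and C1-O6 drops to a single bond. At the transition state the reacting atoms form a ring of six atoms. As drawn, from left to right, this step is an ester pyrolysis (syn elimination of an acid from a carboxylic or carbonic ester).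

One would first reason from the structures alone. The forecaster reasoned that positive character would build on C2 and that the aryl ring would stabilize it. It thought the ring's ester group would counteract this slightly and that the methyl carbon would give no extra help. It concluded that the benzylic effect should still dominate. For the overall energy, the forecaster reasoned that the new vinyl conjugation should help, but that the lost carbon-oxygen bond should cost more. It expected the electronic reaction energy to be uphill.

A number needs a convention first. Barriers are counted from the reactant at its lowest located minimum; unless something else is named they are given in electronic energy, in the gas phase, at ωB97M-V/def2-TZVP//B3LYP-D3(BJ)/def2-SVP. The calculation gives a barrier in electronic energy above the reactant at its lowest located minimum at ωB97M-V/def2-TZVP//B3LYP-D3(BJ)/def2-SVP in the gas phase that comes to 50.0 kcal/mol. For the height of the saddle point, the blind forecast of 43.0 kcal/mol for the barrier in electronic energy above the reactant at its lowest located minimum at ωB97M-V/def2-TZVP//B3LYP-D3(BJ)/def2-SVP in the gas phase was 7.0 kcal/mol too low.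

Now take the starting point of the count. The path has a minimum of its own at its reactant end, and for the same saddle point the calculation also holds a barrier in electronic energy above the minimum at the reactant end of the path at ωB97M-V/def2-TZVP//B3LYP-D3(BJ)/def2-SVP in the gas phase that comes to 47.2 kcal/mol.

Next, keep the geometries and change the level of theory. The barrier in electronic energy above the reactant at its lowest located minimum in the gas phase, always with the saddle point and the minima on both sides as optimised at B3LYP-D3(BJ)/def2-SVP, comes to 43.9 kcal/mol at B3LYP-D3(BJ)/def2-SVP, 46.3 kcal/mol at B3LYP/6-31G(d), 52.7 kcal/mol at M06-2X/6-311+G(d,p), 52.7 kcal/mol at M06-2X/def2-TZVP and 50.0 kcal/mol at ωB97M-V/def2-TZVP. Going from B3LYP-D3(BJ)/def2-SVP to B3LYP/6-31G(d)//B3LYP-D3(BJ)/def2-SVP, in electronic energy in the gas phase, raises the barrier, counted from the reactant at its lowest located minimum, by 2.4 kcal/mol. In the same comparison, going from B3LYP-D3(BJ)/def2-SVP to M06-2X/6-311+G(d,p)//B3LYP-D3(BJ)/def2-SVP, in electronic energy in the gas phase, raises the barrier, counted from the reactant at its lowest located minimum, by 8.8 kcal/mol, and going from B3LYP-D3(BJ)/def2-SVP to M06-2X/def2-TZVP//B3LYP-D3(BJ)/def2-SVP, in electronic energy in the gas phase, raises the barrier, counted from the reactant at its lowest located minimum, by 8.8 kcal/mol.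

Where does the step lead? The path ends with a reaction energy in electronic energy between the minima at the two ends of the path at ωB97M-V/def2-TZVP//B3LYP-D3(BJ)/def2-SVP in the gas phase that comes to 9.5 kcal/mol. The geometry's own level has a reaction energy in electronic energy between the minima at the two ends of the path at B3LYP-D3(BJ)/def2-SVP in the gas phase that comes to 8.6 kcal/mol. The separated species have a reaction energy in electronic energy between the separate, relaxed molecules of the two sides at ωB97M-V/def2-TZVP//B3LYP-D3(BJ)/def2-SVP in the gas phase that comes to 18.0 kcal/mol. The blind forecast of 10.0 kcal/mol for the reaction energy in electronic energy between the separate, relaxed molecules of the two sides at ωB97M-V/def2-TZVP//B3LYP-D3(BJ)/def2-SVP in the gas phase was 8.0 kcal/mol too low.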